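`COc1ccccc1[CH2:2][CH2:9][S@@:8](C)=[O:4]>>COc1ccccc1[CH:2]=[CH2:9].C[S:8][OH:4]`

`C[S@@:8](=[O:4])[CH2:9][CH2:2]c1ccccc1F>>C[S:8][OH:4].Fc1ccccc1[CH:2]=[CH2:9]`

The pair shown is made of two reactions of a single class: from left to right as drawn, a sulfoxide syn elimination each time.

The 2-methoxyphenyl member and the 2-fluorophenyl member share the reacting chain: a benzene ring carries C2, C2 is joined to C9, C9 to S8, and S8 bears a methyl group and O4, with H2 on C2. On the left-hand side each reaction has this one molecule. On the right-hand side each has two: a substituted styrene, in which the ring carries C2 and C2 is joined to C9 as a vinyl group, and a small chain made of the methyl group, S8, O4 and H2. The bonds change alike in both reactions. H2-O4 is a new bond. H2-C2 is lost, and C9-S8 is lost. C2-C9 rises to a double bond. The link between sulfur and oxygen is drawn double on the left-hand side and single on the right-hand side. The one group that is changed stands on the ring: a methoxy group in the 2-methoxyphenyl member, a fluorine atom in the 2-fluorophenyl member. On the left-hand side it sits on a ring carbon bonded to the ring carbon bearing C2: further off, on none of the atoms whose bonds change and next to none. On the right-hand side it has that same place on the styrene, and the sulfur-bearing product carries no such group.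

Lower means more negative or less positive, and a lower member is named only where the two differ by more than 1.0 kcal/mol; at neither level is a structure relaxed again: reactants and products stand as optimised at B3LYP-D3(BJ)/def2-SVP; right-hand side less left-hand side, taken between the separate, relaxed molecules of the two sides: that is either member's reaction energy; the four reaction energies are electronic energies, computed for the gas phase.

The 2-methoxyphenyl member has a reaction energy of 5.0 kcal/mol at B3LYP/def2-SVP, the 2-fluorophenyl member one of 3.6 kcal/mol; the 2-fluorophenyl member's reaction energy is the lower of the two, by 1.4 kcal/mol.

At B3LYP-D3(BJ)/def2-SVP the 2-methoxyphenyl member shows a reaction energy of 12.2 kcal/mol, the 2-fluorophenyl member one of 12.0 kcal/mol; with a difference of 0.2 kcal/mol no lower member is named.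

Subtracting the 2-methoxyphenyl member's reaction energy from the 2-fluorophenyl member's gives the energy of a formal exchange: the 2-fluorophenyl member's reaction forwards, the 2-methoxyphenyl member's backwards.

The shifts from B3LYP/def2-SVP to B3LYP-D3(BJ)/def2-SVP are +7.2 kcal/mol (the 2-methoxyphenyl member) and +8.4 kcal/mol (the 2-fluorophenyl member); the difference was -1.4 kcal/mol and becomes -0.2 kcal/mol: a change of 1.2 kcal/mol.

In this class, where 74 pairs of 69 reactions are counted, signs aside, the median is 7.0 kcal/mol for a reaction energy's shift and 0.8 kcal/mol for a difference's change, and 1.4 kcal/mol bounds the change in eight pairs out of ten; of 57 pairs with a lower member at B3LYP/def2-SVP, that member is still the lower at B3LYP-D3(BJ)/def2-SVP in 42, the other one in none, and the call is too close in 15; that count includes this pair.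

In the case of one more pair from this class, the difference at B3LYP/def2-SVP is kept as the estimate at B3LYP-D3(BJ)/def2-SVP, with 1.4 kcal/mol either way covering eight cases out of ten; the lower member stays the lower in 42 of 57 pairs that can be ranked; single reaction energies are shifted at least twice as much, 7.0 kcal/mol against 0.8 kcal/mol in the median; the counts compare one setting with the other and give no verdict on either level.

This pair's own difference changes by 1.2 kcal/mol between the two settings, within the rule's 1.4 kcal/mol; the ranking that can be given at B3LYP/def2-SVP, with the 2-fluorophenyl member lower, is too close to call at B3LYP-D3(BJ)/def2-SVP.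

How often such an estimate holds was counted on some computed cases of the class; for further cases it may hold less often.

Oxidised sulfur needs a larger basis than def2-SVP. With the geometries unchanged, a better level, ωB97M-V/def2-TZVP, gives reaction energies of +20.0 kcal/mol for the 2-methoxyphenyl member and +19.1 kcal/mol for the 2-fluorophenyl member.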